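At the saddle point of `N[N:1]([C:7](=O)O)[CH2:6]N>>N/[N:1]=[CH:6]/N.O=[CH:7]O`, a ring of four atoms, N1, C6, H6 and C7, holds the bonds that change. A class here gathers steps in which the same bonds change; in this step a carbon-hydrogen bond forms, a carbon-hydrogen bond breaks, a carbon-nitrogen bond breaks and a carbon-nitrogen single bond becomes a double bond; its fellow members are steps that start from one molecule, from two public data sets, recomputed here. The sorting looks at the changing bonds and at which of them share an atom, at nothing beyond in the molecule; the members hold up to 10 non-hydrogen atoms. The reactant `N[CH2:6][N:1](N)[C:7](=O)O` is an open-chain molecule built around N1, a nitrogen with three neighbours and no hydrogen: an amino nitrogen, the methylene carbon C6 and the carbon C7. C6 carries two hydrogens, one of them H6, and a second amino group. C7 is the carbon of a carboxylic acid group, with a doubly bonded oxygen and a hydroxyl group. C6 and C7 share N1 as a neighbour and have no bond to each other. The C6-H6 bond breaks, and the new C7-H6 bond forms between H6 and the acid carbon. In the same step, the N1-C7 bond breaks. This bond is the one link between the acid group and the rest of the reactant, so two molecules result. The C6-N1 bond rises to a double bond. The products are `N/[CH:6]=[N:1]/N`, where C6 now bears a single hydrogen and N1 has two neighbours, and formic acid `O=[CH:7]O`, where C7 bears the former H6. Measured from the minimum at the reactant end of the path, the two barriers share one level, B3LYP-D3(BJ)/def2-SVP in the gas phase, which also gave geometries and harmonic frequencies; in this class one molecule passes through the saddle point. The energy that vibrations keep at absolute zero, the zero-point energy, differs between starting point and saddle point: that difference is added to the electronic barrier. -3.9 kcal/mol: that is the correction of this step, whose barrier is 74.5 kcal/mol in electronic energy and 70.6 kcal/mol with zero-point energy. 83 of this class's steps give a median correction of -4.1 kcal/mol; their middle four fifths span -5.1 kcal/mol to -3.6 kcal/mol; the step told here lies inside that range. For a further step of the class: its electronic barrier less 4.1 kcal/mol, margin 1.0 kcal/mol: enough in at least four of five counted steps. 74.5 kcal/mol less 4.1 kcal/mol leaves 70.4 kcal/mol; computed: 70.6 kcal/mol; the gap, 0.2 kcal/mol, lies inside the margin.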